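I start with what the forecaster could see. It had the two drawn structures, the list of bonds that change, the level and the medium. It had no energy, no length and no bond order from the calculation.

The reactant is `C=[C:6]([O:7]C)/[CH:1]=[CH:8]\C`. The product is `C=[C:6]=[CH:1][C@@H:8](C)[O:7]C`. I read the change off the drawings. The methoxy oxygen O7 sits on C6 in the reactant and on C8 in the product. C8-O7 forms. C6-O7 breaks. C6, C1 and C8 are a chain of three carbons, and with O7 the reacting atoms make a ring of four atoms at the transition state. C1-C8 drops to a single bond. C6-C1 rises to a double bond.

Now the forecaster's reasoning. The forecaster thought that a shift of this kind should be electronically disfavoured. It reasoned that the oxygen would give up its conjugation with the diene, and that the product side should be uphill. It expected the barrier to be large for these reasons. For the geometry, the forecaster pictured the oxygen roughly midway between C6 and C8. It expected both carbon-oxygen distances to be stretched beyond an ordinary single bond. It reasoned that the forming distance should be slightly longer than the breaking one. The forecaster concluded that the transition state would be central.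

I turn to the calculation, geometry before energy. I take the forming bond. The optimised saddle point has a C8-O7 distance of 1.81 Å at the transition state. On this length, the forecast of 2.12 Å for C8-O7 came out 0.31 Å too long. For reference, the finished bond shows a C8-O7 distance of 1.41 Å at the product end of the path.

Then the breaking bond. It starts with a C6-O7 distance of 1.38 Å at the reactant end of the path. At the saddle point I find a C6-O7 distance of 1.73 Å at the transition state. The forecast of 2.00 Å for C6-O7 came out 0.27 Å too long.

How far has the exchange gone? I need a convention: bond orders are Wiberg bond orders in the IAO basis and charges are IAO charges, at B3LYP-D3(BJ)/def2-SVP. With that, C8-O7 has covered 57% of the way to its product bond order at the transition state, and C6-O7 has covered 43% of the way to its product bond order. Then on average the two forming and breaking bonds stand at 50% of their change in bond order. As for where the saddle point lies, the blind forecast that the transition state would be central holds: the saddle point is central.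

I also check the path itself: along the path the bonds change in one stage. The saddle point carries a single imaginary frequency of 709i cm-1.

Last question: how high is it? The convention comes in here: energies are given in electronic energy at M06-2X/def2-TZVP//B3LYP-D3(BJ)/def2-SVP in the gas phase, unless something else is named, and a barrier is counted from the minimum at the reactant end of the path. The end points are separated by a reaction energy of 12.8 kcal/mol in electronic energy between the minima at the two ends of the path at M06-2X/def2-TZVP//B3LYP-D3(BJ)/def2-SVP in the gas phase. The climb comes out as an 80.3 kcal/mol barrier in electronic energy above the minimum at the reactant end of the path at M06-2X/def2-TZVP//B3LYP-D3(BJ)/def2-SVP in the gas phase. Concerning that height, the blind forecast of 43.0 kcal/mol for the barrier in electronic energy above the minimum at the reactant end of the path at M06-2X/def2-TZVP//B3LYP-D3(BJ)/def2-SVP in the gas phase came out 37.3 kcal/mol too low.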